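`FC(F)(F)[C:2]([CH:8]=[C:10]=[O:3])=[O:9].C[C:7]#[CH:4]>>C[c:7]1[o:9][c:2](C(F)(F)F)[cH:8][c:10](=[O:3])[cH:4]1`

`FC(F)(F)[C:2]([CH:8]=[C:10]=[O:3])=[O:9].Cl[C:7]#[CH:4]>>FC(F)(F)[c:2]1[cH:8][c:10](=[O:3])[cH:4][c:7](Cl)[o:9]1`

As drawn, from left to right, either reaction is a [4+2] cycloaddition of an alpha-oxoketene with an alkyne to a 4H-pyran-4-one.

Both reactions start from the same alpha-oxoketene, in which C2 bears the trifluoromethyl group and a double bond to O9, C8 bears one hydrogen, and a cumulated chain runs from C8 through C10 to O3. Its reacting unit is the four-atom chain O9, C2, C8, C10. Each partner is a terminal alkyne whose triple bond joins C7 to C4, and C4 bears a hydrogen. In both members the new bonds are O9-C7 and C10-C4, and no bond breaks. Within the drawn structures, O9-C2 drops to a single bond, C8-C10 drops to a single bond, C2-C8 rises to a double bond, and C7-C4 drops to a double bond. The one group that is changed stands on C7: a methyl group in the methyl member, a chlorine atom in the chloro member. That group sits directly on a reacting atom, the alkyne carbon that gains the bond to O9. Each product has a six-membered ring with one oxygen in it. In both products O9 links C2 and C7, C10 carries O3 as a ring ketone, and C4 and C8 each keep their hydrogen.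

Either member's barrier starts from the separated molecules; at 1.0 kcal/mol or less a gap counts as too close to call; both media are asked on one set of geometries, optimised in the gas phase; electronic energy and the level B3LYP-D3(BJ)/def2-SVP hold for every barrier here. The barriers in the gas phase are 9.8 kcal/mol for the methyl member and 13.2 kcal/mol for the chloro member; the methyl member's is the lower by 3.4 kcal/mol. The methyl member's barrier stands at 11.7 kcal/mol and the chloro member's at 15.1 kcal/mol in a conductor-like polarizable continuum model of acetonitrile: the methyl member has the lower one, by 3.4 kcal/mol. The change from the gas phase to the conductor-like model of acetonitrile moves the methyl member's barrier by +1.9 kcal/mol and the chloro member's by +1.9 kcal/mol; the gap, the chloro member's barrier less the methyl member's, stays at +3.4 kcal/mol: no move, to the tenth. Across 299 counted pairs of 216 reactions in this class, by size, the median move is 2.6 kcal/mol for a barrier and 0.4 kcal/mol for a gap, and eight gaps of ten move by 0.7 kcal/mol or less; the order that is called in the gas phase, in 196 pairs, stands in the conductor-like model of acetonitrile in 170, is turned round in 2 and is too close to call in 24; this pair is among those counted. For a further pair of this class, take the gap in the gas phase as the estimate of the gap in the conductor-like model of acetonitrile, usually to within 0.7 kcal/mol; against a gap's 0.4 kcal/mol, a barrier's own median move is 2.6 kcal/mol: twice as much or more; none of these numbers says how accurate the continuum model is. Worked on this pair: a move of 0.0 kcal/mol, within the 0.7 kcal/mol that eight of ten keep; and the order stands: the lower barrier is the methyl member's in the gas phase and in the conductor-like model of acetonitrile.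

How often such an estimate holds was counted on some computed cases of the class; for further cases it may hold less often.

On the same geometries the more reliable ωB97M-V/def2-TZVP gives gas-phase barriers of 17.4 kcal/mol for the methyl member and 21.2 kcal/mol for the chloro member.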